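`C[C:9](=[CH2:1])[CH2:8][CH:7](C)[NH:2]C`

C1-H2 has to be made, and N2-H2 and C7-C8 have to be broken, in `C[C:9](=[CH2:1])[CH2:8][CH:7](C)[NH:2]C>>C[C:9]([CH3:1])=[CH2:8].C/[N:2]=[CH:7]/C`. A carbon-hydrogen bond forms, a carbon-carbon bond breaks, a hydrogen-nitrogen bond breaks, a carbon-carbon single bond becomes a double bond, a carbon-nitrogen single bond becomes a double bond and a carbon-carbon double bond becomes a single bond: this step and the other members of its class, steps that start from one molecule, taken from two public data sets and computed anew, share this pattern of bonds. In the steps of one class the same bonds change and the same ones share an atom; the members have at most 10 non-hydrogen atoms.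

The reactant `[CH2:1]=[C:9](C)[CH2:8][CH:7](C)[NH:2]C` is a secondary amine that also carries an alkene. N2 bears a methyl group, H2 and C7. C7 bears a methyl group, one hydrogen and C8. C8 is a methylene group between C7 and C9, and C9 bears a methyl group and stands in a double bond to the terminal methylene C1. H2 passes from N2 to C1, and C7-C8 breaks. C7-N2 rises to a double bond, C9-C8 rises to a double bond and C1-C9 drops to a single bond. At the saddle point the reacting atoms form a ring of six atoms: H2, C1, C9, C8, C7 and N2. One molecule gives two: the alkene `[CH2:8]=[C:9](C)[CH3:1]`, in which C1 now bears three hydrogens and C8 is a methylene end, and the imine `C/[CH:7]=[N:2]/C`, in which N2 bears no hydrogen and is doubly bonded to C7.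

Both barriers are electronic energies in the gas phase, counted from the minimum at the reactant end of the path, on geometries from B3LYP-D3(BJ)/def2-SVP. From B3LYP/def2-SVP to B3LYP-D3(BJ)/def2-SVP this step's barrier goes from 43.3 kcal/mol to 41.8 kcal/mol: by -1.5 kcal/mol. Over 62 steps of the class, computed alike, that change has a median of -0.8 kcal/mol; its middle eight tenths run from -1.5 kcal/mol to -0.2 kcal/mol: this step lies at the lower edge of that span. Take the barrier at B3LYP/def2-SVP of a next step computed alike and add the median of its class; the barrier at B3LYP-D3(BJ)/def2-SVP should lie within 0.7 kcal/mol of that: it held in eight of ten or more of these steps. This step's own two misses: 1.5 kcal/mol with nothing added, 0.7 kcal/mol with the median added (42.5 kcal/mol against 41.8 kcal/mol); the second is within the allowance. This step is one of the 62 steps counted.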